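In `COC(=O)[CH2:4][CH2:3][O:9][C:6](C(F)(F)F)=[O:8]>>COC(=O)[CH:4]=[CH2:3].FC(F)(F)[C:6](=[O:9])[OH:8]` one bond has to be made, H4-O8, and two have to be broken, H4-C4 and C3-O9. As drawn, from left to right, this step is an ester pyrolysis (syn elimination of an acid from a carboxylic or carbonic ester). The reactant `COC(=O)[CH2:4][CH2:3][O:9][C:6](=[O:8])C(F)(F)F` carries two ester groups on one chain. At one end stands a methyl ester, whose carbonyl carbon is joined to C4. C4 is a methylene carbon, and H4 is one of its two hydrogens. C4 is bonded to C3, a second methylene carbon, and C3 bears O9. O9 is the singly bonded oxygen of the other ester group and links C3 to C6. C6 is the carbonyl carbon of that group: it carries O8 as its doubly bonded oxygen, and its third substituent is a trifluoromethyl group. In the drawn chain, C4, C3, O9 and C6 lie between H4 and O8. At the saddle point the reacting atoms H4, C4, C3, O9, C6 and O8 form a ring of six atoms. H4 passes from C4 to O8. C4-C3 rises to a double bond. O9-C6 rises to a double bond, and C6-O8 drops to a single bond. The methyl ester group and the trifluoromethyl group have no bond on the list of changes. In `[CH2:3]=[CH:4]C(=O)OC` the new double bond joins C4 and C3: C3 is now a methylene end with no oxygen on it, and C4 bears one hydrogen and the methyl ester group. In `[O:9]=[C:6]([OH:8])C(F)(F)F` the two oxygens on C6 have traded roles: O9 is the carbonyl oxygen, and O8 bears the former H4.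

Both barriers are electronic energies in the gas phase, counted from the reactant at its lowest located minimum, on geometries from B3LYP-D3(BJ)/def2-SVP. The barrier of this step: 41.7 kcal/mol at B3LYP/def2-SVP; 42.6 kcal/mol at B3LYP-D3(BJ)/def2-SVP; the move, +0.9 kcal/mol. Eight of ten of the 151 steps of its class computed alike show a move between -1.1 kcal/mol and +0.7 kcal/mol, with a median of -0.2 kcal/mol: this step lies over the upper end of that span. Between B3LYP/def2-SVP and B3LYP-D3(BJ)/def2-SVP the class's median move is small, -0.2 kcal/mol: on a next step of this class computed alike it is the allowance that counts: 0.9 kcal/mol around the barrier at B3LYP/def2-SVP with the median added, as in eight of ten or more of these steps. This step's own sum, 41.5 kcal/mol, misses its barrier at B3LYP-D3(BJ)/def2-SVP by 1.1 kcal/mol: more than the allowance; taken as it is, the barrier at B3LYP/def2-SVP misses that at B3LYP-D3(BJ)/def2-SVP by 0.9 kcal/mol; this step is itself among the 151 steps counted.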